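How high is the barrier of the step that carries two hydrogens from `C[CH2:7][CH3:2]` to `NN(O)[N:8]=[O:9]`, and how far does that number differ from level to level?

H7-N8 and H2-O9 form, and C7-H7 and C2-H2 break. C7-C2 rises to a double bond, and N8-O9 drops to a single bond. C7 is the carbon that bears the methyl group and C2 is the end carbon beside it, so the three-carbon chain becomes `[CH2:2]=[CH:7]C`. N8 and O9 are the two atoms joined by the double bond of the partner. H7 passes from C7 to N8 and H2 passes from C2 to O9, which gives `NN(O)[NH:8][OH:9]`. At the saddle point the reacting atoms C7, H7, N8, O9, H2 and C2 form a ring of six atoms.

That saddle point and the minima on both sides were optimised at B3LYP-D3(BJ)/def2-SVP. The levels B3LYP/def2-SVP, M06-2X/def2-TZVP and ωB97M-V/def2-TZVP are single points on those geometries. Three questions are open. What barrier does each level give? What reaction energy does each level give? By how much does each single-point barrier differ from the barrier at the geometry's own level?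

Unless something else is named, an energy here is an electronic energy at B3LYP-D3(BJ)/def2-SVP in the gas phase, and a barrier is counted from the separated molecules. On that footing the calculation finds a barrier of 46.9 kcal/mol in electronic energy above the separated molecules at B3LYP-D3(BJ)/def2-SVP in the gas phase. Taking the single points in turn, the step has a barrier of 52.4 kcal/mol in electronic energy above the separated molecules at B3LYP/def2-SVP//B3LYP-D3(BJ)/def2-SVP in the gas phase. Next stands a barrier of 51.2 kcal/mol in electronic energy above the separated molecules at M06-2X/def2-TZVP//B3LYP-D3(BJ)/def2-SVP in the gas phase. The last single point yields a barrier of 53.0 kcal/mol in electronic energy above the separated molecules at ωB97M-V/def2-TZVP//B3LYP-D3(BJ)/def2-SVP in the gas phase.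

Now the energy of the whole step, from the two reactants to `C=CC` and `NN(O)NO`. The optimised structures have a reaction energy in electronic energy between the separate, relaxed molecules of the two sides at B3LYP-D3(BJ)/def2-SVP in the gas phase that comes to 22.2 kcal/mol. The first single point brings a reaction energy in electronic energy between the separate, relaxed molecules of the two sides at B3LYP/def2-SVP//B3LYP-D3(BJ)/def2-SVP in the gas phase that comes to 22.3 kcal/mol. The second brings a reaction energy in electronic energy between the separate, relaxed molecules of the two sides at M06-2X/def2-TZVP//B3LYP-D3(BJ)/def2-SVP in the gas phase that comes to 13.9 kcal/mol. The third brings a reaction energy in electronic energy between the separate, relaxed molecules of the two sides at ωB97M-V/def2-TZVP//B3LYP-D3(BJ)/def2-SVP in the gas phase that comes to 15.5 kcal/mol.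

There remains the distance of each single-point barrier from the barrier at the geometry's own level, in the same sequence of levels. Set against B3LYP-D3(BJ)/def2-SVP, B3LYP/def2-SVP//B3LYP-D3(BJ)/def2-SVP raises the barrier, counted from the separated molecules, by 5.5 kcal/mol, both in electronic energy in the gas phase. For the second single point, set against B3LYP-D3(BJ)/def2-SVP, M06-2X/def2-TZVP//B3LYP-D3(BJ)/def2-SVP raises the barrier, counted from the separated molecules, by 4.3 kcal/mol, both in electronic energy in the gas phase. For the third, set against B3LYP-D3(BJ)/def2-SVP, ωB97M-V/def2-TZVP//B3LYP-D3(BJ)/def2-SVP raises the barrier, counted from the separated molecules, by 6.1 kcal/mol, both in electronic energy in the gas phase.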